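Notes to self on `[H]/N=[C:6](\C)[O:8]/[C:4](C)=[CH:1]/N>>[H]/N=[C:6](\C)[CH:1](N)[C:4](C)=[O:8]`. Seeing the structures, the forecaster thought of a shift of an acyl-like group from oxygen to carbon.

What the drawing says: in `[H]/N=[C:6](\C)[O:8]/[C:4](C)=[CH:1]/N` the carbon C6 carries an imine nitrogen, a methyl group and the oxygen O8. O8 is bonded to C4, and C4 is double-bonded to C1, which carries the amino group. In `[H]/N=[C:6](\C)[CH:1](N)[C:4](C)=[O:8]` C6 is attached to C1 and O8 is a ketone oxygen on C4. So C6-O8 breaks and C6-C1 forms. C4-O8 rises to a double bond and C4-C1 drops to a single bond. The reacting atoms C6, O8, C4 and C1 form a ring of four atoms at the transition state.

The forecaster reasoned that a shift of this kind is disfavoured by orbital symmetry, so the barrier should be high. It reasoned that the substituents would soften this. In the forecaster's view the amino group would make C1 nucleophilic (a mistake, as an enamine's amino group does that to the far carbon, here C4), and C6 would behave as an electrophilic centre like an ester carbon. The transition state was therefore expected to be polarised, which should bring the cost down relative to a purely pericyclic shift.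

On geometry, the forecaster argued that the ring would force both partial bonds to be long. The breaking carbon-oxygen bond was expected to be shorter than the forming carbon-carbon bond yet clearly stretched. The forecaster judged that the reaction should release energy, which would pull the transition state toward the reactant side. It reasoned that the tight ring would hold both bonds near the middle of their change, so the guess was a central transition state.

Now the computed geometry. The new bond ends as C6-C1 measuring 1.54 Å at the product end of the path, and the saddle point has C6-C1 measuring 2.08 Å at the transition state. For this distance, the forecast of 2.05 Å for C6-C1 came out 0.03 Å too short, which counts as a hit. The other bond starts as C6-O8 measuring 1.37 Å at the reactant end of the path, and the optimised saddle point has C6-O8 measuring 1.79 Å at the transition state. The forecast of 1.95 Å for C6-O8 came out 0.16 Å too long.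

Next question: how far have the bonds come? Convention for what comes next: charges are IAO charges and bond orders are Wiberg bond orders in the IAO basis, at B3LYP-D3(BJ)/def2-SVP. In the calculation, C6-C1 stands at 40% of its change in bond order at the transition state, and C6-O8 stands at 54% of its change in bond order. Over the pair, on average the two forming and breaking bonds stand at 47% of their change in bond order. On the position of the saddle point, the blind forecast that the transition state would be central holds: this is a central transition state.

Finally the energies. For these, the level is ωB97M-V/def2-TZVP//B3LYP-D3(BJ)/def2-SVP in the gas phase and the energies are given in electronic energy, unless something else is named; a barrier is counted from the minimum at the reactant end of the path. The step as a whole has a reaction energy in electronic energy between the minima at the two ends of the path at ωB97M-V/def2-TZVP//B3LYP-D3(BJ)/def2-SVP in the gas phase that comes to -15.8 kcal/mol. The climb comes out as a barrier in electronic energy above the minimum at the reactant end of the path at ωB97M-V/def2-TZVP//B3LYP-D3(BJ)/def2-SVP in the gas phase that comes to 56.8 kcal/mol. Against that number, the blind forecast of 37.0 kcal/mol for the barrier in electronic energy above the minimum at the reactant end of the path at ωB97M-V/def2-TZVP//B3LYP-D3(BJ)/def2-SVP in the gas phase came out 19.8 kcal/mol too low.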